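Question: for the addition of `OC1(O)CN1` to the double bond of `C=CC`, giving `CC(C)CNC(=O)O`, how high is the barrier, how long are the two changing carbon-carbon bonds at the saddle point, and where between the two sides does the saddle point stand?

The forecaster could see the drawn structures, the list of bonds that change, and the method and the medium of the calculation. It could see no energy, no length and no bond order. What the structures show is this. In the labelled reaction `C[CH:7]=[CH2:9].O[C:6]1([OH:1])N[CH2:5]1>>C[CH:7]([CH3:9])[CH2:5]N[C:6](O)=[O:1]` the ring compound is a ring of three atoms made of C5, C6 and a nitrogen, and C6 carries two hydroxyl groups, one of them O1-H1. The alkene has its double bond between C7 and C9, with a methyl group on C7. Between reactants and product, C9-H1 forms and C7-C5 forms, while O1-H1 breaks and C5-C6 breaks. In the product C6-O1 rises to a double bond and C7-C9 drops to a single bond. The reacting atoms H1, O1, C6, C5, C7 and C9 form a ring of six atoms at the transition state.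

On the barrier, the forecaster reasoned that a carbon-carbon single bond and an oxygen-hydrogen bond would have to be broken in one motion. It reasoned further that the alkene would have to approach a saturated methylene carbon that offers no electrophilic character. To the forecaster only the opening of the small ring and the carbonyl group in the making could render the step feasible at all. The methyl group on C7 was thought to help with partial charges there, but the forecaster judged that it would do little for the overall cost. A high barrier was therefore expected. On the geometry, the forecaster expected the breaking ring bond to be stretched well beyond a normal single bond. It expected the new carbon-carbon bond to be still long, and the hydrogen transfer to be partly advanced. On the position, the forecaster thought that the product would lie far below the reactants. It argued all the same that the ring would need to be unlocked before the new bonds could gain strength, so that the transition state should be central.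

The RGD1 data set reports no path followed from this saddle point at a DFT level; it assigned the saddle point to this reaction with a trained classifier. The saddle point and the energies are the set's: electronic energies at B3LYP-D3/TZVP in the gas phase, each side as the set optimised it, each molecule on its own. Ours, at B3LYP-D3(BJ)/def2-SVP on the set's geometries, are the bond orders (Wiberg, IAO basis) and the IAO charges.

The geometry comes before the energies. For the new carbon-carbon bond the optimised saddle point has a C7-C5 distance of 2.48 Å at the transition state. The forecast of 2.20 Å for C7-C5 is 0.28 Å shorter than the calculated value. The ring bond that opens shows a C5-C6 distance of 1.72 Å. On this bond, the forecast of 2.10 Å for C5-C6 is 0.38 Å longer than the calculated value. The hydrogen sits between its two partners with a C9-H1 distance of 1.24 Å and an O1-H1 distance of 1.38 Å.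

The bond orders say how much of each change is present in this one picture. For the two bonds to hydrogen, C9-H1 has made 60% of its change in bond order, and O1-H1 has made 65% of its change in bond order. For the two carbon-carbon bonds, C7-C5 has made 28% of its change in bond order, and C5-C6 has made 36% of its change in bond order. Set one pair against the other: C9-H1 is further along than C7-C5 at the transition state, and at the transition state, C5-C6 is less advanced than O1-H1. The two bonds that only change their order show a C6-O1 bond order of 1.31 at the transition state and a C7-C9 bond order of 1.34. As a single figure for the saddle point, on average the four forming and breaking bonds stand at 47% of their change in bond order. As to where the saddle point stands between the two sides, the blind forecast that the transition state would be central holds: the transition state is central.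

The energies close the answer. The calculation finds a reaction energy that comes to -74.2 kcal/mol. For the back reaction there is a reverse barrier of 110.3 kcal/mol above the product. In the forward direction the saddle point stands at a barrier of 36.1 kcal/mol above the separate reactants. The blind forecast of 45.0 kcal/mol for the barrier lies 8.9 kcal/mol over the calculated value.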